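Bonds to make and break in `C[C:6]([CH:4]=[CH2:9])=[CH2:1].CO/[CH:5]=[CH:8]/C=O>>CO[C@H:5]1[CH2:1][C:6](C)=[CH:4][CH2:9][C@@H:8]1C=O`. Two bonds form, C9-C8 and C1-C5. No pair of atoms comes apart: the double bonds C6-C1, C9-C4 and C8-C5 each drop to a single bond, and C4-C6 rises to a double bond. As drawn, from left to right, this step is a Diels-Alder reaction. Reading round the product ring: C5, C1, C6, C4, C9, C8, six carbons, with the methyl group on C6, the methoxy group on C5 and the formyl group on C8.

Note to self on where the structures come from: the saddle point and the minima on both sides were optimised at B3LYP-D3(BJ)/def2-SVP in gas phase, and each other level below is a single point on those structures. That saddle point is exo, with the formyl group s-cis to the C8-C5 double bond, and its reacting atoms form a ring of six atoms.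

What I want to pin down: how high is the barrier at the level that found the structures? What does each other level give for the barrier and for the reaction energy? By how much does each barrier differ from the first one?

Energies are given in electronic energy at B3LYP-D3(BJ)/def2-SVP in the gas phase and a barrier is counted from the separated molecules, unless something else is named. Start with the level that found the structures, where the step has a barrier of 17.7 kcal/mol in electronic energy above the separated molecules at B3LYP-D3(BJ)/def2-SVP in the gas phase. Across the whole step, the calculation gives a -36.6 kcal/mol reaction energy in electronic energy between the separate, relaxed molecules of the two sides at B3LYP-D3(BJ)/def2-SVP in the gas phase.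

Now a level that changes both the functional and the basis set. This single point assigns the step a barrier of 19.2 kcal/mol in electronic energy above the separated molecules at M06-2X/6-31G(d)//B3LYP-D3(BJ)/def2-SVP in the gas phase. For the two sides of the reaction it has a -42.9 kcal/mol reaction energy in electronic energy between the separate, relaxed molecules of the two sides at M06-2X/6-31G(d)//B3LYP-D3(BJ)/def2-SVP in the gas phase. In electronic energy in the gas phase, the change from B3LYP-D3(BJ)/def2-SVP to M06-2X/6-31G(d)//B3LYP-D3(BJ)/def2-SVP raises the barrier, counted from the separated molecules, by 1.5 kcal/mol.

The remaining two levels use one basis set and differ in the functional, so I take them as a pair. The first of the pair puts the step at a barrier of 19.1 kcal/mol in electronic energy above the separated molecules at PBE0-D3(BJ)/def2-TZVP//B3LYP-D3(BJ)/def2-SVP in the gas phase. Its figure for the two sides is a -39.3 kcal/mol reaction energy in electronic energy between the separate, relaxed molecules of the two sides at PBE0-D3(BJ)/def2-TZVP//B3LYP-D3(BJ)/def2-SVP in the gas phase. In electronic energy in the gas phase, the change from B3LYP-D3(BJ)/def2-SVP to PBE0-D3(BJ)/def2-TZVP//B3LYP-D3(BJ)/def2-SVP raises the barrier, counted from the separated molecules, by 1.4 kcal/mol.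

Last entry in my notes: the second of the pair has a barrier of 25.2 kcal/mol in electronic energy above the separated molecules at ωB97X-D/def2-TZVP//B3LYP-D3(BJ)/def2-SVP in the gas phase. Its figure for the two sides is a -36.4 kcal/mol reaction energy in electronic energy between the separate, relaxed molecules of the two sides at ωB97X-D/def2-TZVP//B3LYP-D3(BJ)/def2-SVP in the gas phase. In electronic energy in the gas phase, the change from B3LYP-D3(BJ)/def2-SVP to ωB97X-D/def2-TZVP//B3LYP-D3(BJ)/def2-SVP raises the barrier, counted from the separated molecules, by 7.5 kcal/mol.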